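`c1ccc(C[C@H:5]2[CH:1]=[CH:4][CH2:2]2)cc1>>c1ccc(C/[CH:5]=[CH:1]/[CH:4]=[CH2:2])cc1`

`Oc1ccc([C@H:5]2[CH:1]=[CH:4][CH2:2]2)cc1>>Oc1ccc(/[CH:5]=[CH:1]/[CH:4]=[CH2:2])cc1`

Read from left to right, both reactions drawn here are of one class: each is an electrocyclic ring opening of a cyclobutene.

What stays the same in the benzyl member and the 4-hydroxyphenyl member is the ring and what happens to it. Each reactant is a cyclobutene: a four-membered carbon ring with one double bond and one substituent on one of its two saturated carbons. In the labelling, C1 and C4 carry the ring double bond, C2 is the unsubstituted methylene carbon, and C5 is the ring carbon that bears the substituent and one hydrogen, bonded to both C1 and C2. In both reactions C5-C2 breaks and the ring opens. C5-C1 rises to a double bond, C4-C2 rises to a double bond, and C1-C4 drops to a single bond. The one group that is changed is the substituent on C5, an atom that loses a bond. In the benzyl member it is a methylene carbon carrying a phenyl ring; in the 4-hydroxyphenyl member a benzene ring is attached directly to C5 and has its hydroxyl group para to that attachment. Each product is an open-chain diene along C5, C1, C4 and C2, with a terminal methylene at C2, and its double bond between C5 and C1 is drawn trans.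

The barriers are given in electronic energy, in the gas phase; gaps of 1.0 kcal/mol or less are left uncalled; no structure is optimised anew for either level: the geometries are those of B3LYP-D3(BJ)/def2-SVP; both members' barriers are counted from the reactant at its lowest located minimum. At B3LYP-D3(BJ)/def2-SVP one finds a barrier of 33.4 kcal/mol for the benzyl member and of 26.5 kcal/mol for the 4-hydroxyphenyl member: the two lie 6.9 kcal/mol apart, and the 4-hydroxyphenyl member has the lower barrier. The barriers at ωB97M-V/def2-TZVP are 35.7 kcal/mol for the benzyl member and 30.6 kcal/mol for the 4-hydroxyphenyl member; between the two lies a gap of 5.1 kcal/mol, the 4-hydroxyphenyl member being the lower. Set against B3LYP-D3(BJ)/def2-SVP, ωB97M-V/def2-TZVP moves the benzyl member's barrier by +2.3 kcal/mol and the 4-hydroxyphenyl member's by +4.1 kcal/mol: the gap (the 4-hydroxyphenyl member's barrier less the benzyl member's) goes from -6.9 kcal/mol to -5.1 kcal/mol and so moves by 1.8 kcal/mol. With 177 pairs of 120 reactions of this class counted, a single barrier moves by a median of 2.3 kcal/mol, the gap of a pair by a median of 0.3 kcal/mol, signs left aside; eight of ten gaps stay within 1.1 kcal/mol; of the 110 pairs whose gap is called at B3LYP-D3(BJ)/def2-SVP, the order at ωB97M-V/def2-TZVP is the same in 99, the reverse in none and too close to call in 11; this pair is among those counted. With a further pair of the class in view, the estimate of the gap at ωB97M-V/def2-TZVP is the gap at B3LYP-D3(BJ)/def2-SVP, to within 1.1 kcal/mol in eight cases of ten; a barrier by itself moves by 2.3 kcal/mol in the median, at least twice as far as a gap (0.3 kcal/mol); none of these numbers says how accurate either level is. For this pair the gap's move is 1.8 kcal/mol: beyond the 1.1 kcal/mol that covers eight cases of ten; the 4-hydroxyphenyl member has the lower barrier at B3LYP-D3(BJ)/def2-SVP and at ωB97M-V/def2-TZVP alike: the order holds.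

How often such an estimate holds was counted on some computed cases of the class; for further cases it may hold less often.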